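What changes, atom by atom, when these two molecules react in this step?

Start with the drawing, which shows the groups around each reacting atom: `CO[B:2](OC)[CH2:4][C:9]#[C:8]CC#N.C[CH:5]=[O:6]>>CO[B:2](OC)[O:6][C@@H:5](C)[C:8](CC#N)=[C:9]=[CH2:4]`. As drawn, from left to right, this step is a propargylboration of an aldehyde, in which the far end of the triple bond takes the carbonyl carbon over a ring of six. On the left stands a boron compound: B2 carries two methoxy groups and the methylene carbon C4. C4 is joined to C9, one end of the triple bond C8-C9, and the other end, C8, bears a cyanomethyl group. Its partner is acetaldehyde, whose carbonyl carbon C5 carries a methyl group and a hydrogen, with O6 as the carbonyl oxygen. On the right stands one product. Its boron B2 has three oxygens around it, the two methoxy oxygens and O6, and no carbon. C5 has four different groups: the methyl group, the hydrogen, O6 and C8. C8-C5 is the new carbon-carbon bond and B2-O6 the new boron-oxygen bond, while C4-B2 is lost. O6-C5 drops to a single bond. C9-C4 rises to a double bond. C8-C9, triple on the left, is a double bond on the right, and C8, C9 and C4 make up an allene with C4 as its methylene end.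

The energies are electronic, in the gas phase; only the level of the energy changes: the geometries are those of B3LYP-D3(BJ)/def2-SVP; a reaction energy is the difference between the separate, relaxed molecules of the two sides. From B3LYP-D3(BJ)/def2-SVP to B3LYP-D3(BJ)/def2-TZVP this step's reaction energy goes from -48.2 kcal/mol to -42.2 kcal/mol: a shift of +6.0 kcal/mol. Over 34 counted steps of this class, the shift has its median at +5.3 kcal/mol; +4.8 kcal/mol to +6.3 kcal/mol holds eight of ten; this step is among those counted and lies inside that span. Given a further step of the class, the class's rule gives its reaction energy at B3LYP-D3(BJ)/def2-TZVP as the one at B3LYP-D3(BJ)/def2-SVP plus 5.3 kcal/mol, give or take 1.0 kcal/mol (how far the span above reaches from its median); what the margin covers is the shift's spread among the counted steps, not the error of either level. On this step: -48.2 kcal/mol plus 5.3 kcal/mol gives -42.9 kcal/mol; the calculation at B3LYP-D3(BJ)/def2-TZVP has -42.2 kcal/mol; the difference, 0.7 kcal/mol, is inside the margin.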